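How high is the barrier when a ruthenium hydride meets a ketone? The step joins a chromanone ketone and a ruthenium hydride complex: `Clc1cc(Br)c2c(c1)[C:2](=[O:6])C[C@H](CCCN1CCCCC1)O2.[RuH:3]<-1<-2<-3<-4<-56(<-[NH:5](CC[O]6)C)<-[cH]6[cH]1[cH]2[cH]3[cH]5[cH]46>>Clc1cc(Br)c2c(c1)[C@H:2]([OH:6])C[C@H](CCCN1CCCCC1)O2.[Ru:3]1<-2<-3<-4<-5<-6(<-[cH]7[cH]6[cH]2[cH]3[cH]4[cH]75)[O]CC[N:5]1C`

Arrows in the drawing mark ligand atoms that lend electrons to the metal, and arrows from neighbouring carbons stand for one side-on hold. The neural network potential OrbMol v2 produced both energies and geometries. In the starting complex Ru3 holds benzene and an amino alkoxide. On the metal sit hydride H3 and N5, which bears H5 and a methyl group, and an ethylene link runs from N5 to the alkoxide oxygen. Ketone carbon C2 belongs to a chromanone whose aromatic ring bears chlorine and bromine, and the ring carbon beside the ring oxygen carries a chain ending in piperidine. In kind, the step is a transfer of two hydrogens, one from ruthenium and one from nitrogen, to a carbonyl group. As drawn, C2-H3 and O6-H5 form while Ru3-H3 and N5-H5 break. This is one step of the cycle, from a complex taken as already formed. The two drawn molecules form a single complex at the start and at the end.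

The forecaster saw the drawing, the kind of step, the method and a note on the starting form, and no number. The forecaster judged that the benzene and the alkoxide arm, both rich in electrons, pushed H3 hard toward C2, and that the halogens on the aromatic ring made C2 keener to accept it. It reasoned that N5-H5 stood ready to reach O6, which pointed to one concerted cyclic transfer, with the hydride leading and the proton following late. It expected little reorganisation, as a hydrogen bond from N5-H5 to O6 probably organised the starting form already, and it took an attractive contact between the aromatic ring and the benzene ligand to ease the saddle point a little, with the amine chain a spectator. From that preorganised start it expected a modest barrier. The forecaster reasoned that the bonds traded in the step nearly cancelled, and that the activated ketone and a likely hydrogen bond from the new alcohol to N5 tipped the balance slightly downhill. It placed the saddle point early to central, with C2-H3 still long and Ru3-H3 stretched only modestly.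

In the arrangement computed, the aromatic ring on C2 faces the ring ligand of Ru3. The hydride still bridges metal and carbon at the transition state, nearer to carbon, while the proton is on the move. At the transition state C2-H3 stands at 1.19 Å, and Ru3-H3 stands at 2.01 Å in the transition structure. For C2-H3 in the transition structure the guess was 1.55 Å, 0.36 Å too long. The guess for Ru3-H3 in the transition structure, 1.73 Å, proved 0.28 Å too short. N5-H5 comes to 1.15 Å at the transition state, and O6-H5 is 1.36 Å in the transition state. The angle Ru3-H3-C2 is 151° at the transition state, and at the saddle point the angle N5-H5-O6 comes to 172°. O6-C2 is 1.33 Å in the transition structure. Bond lengths at the start and the end are left out, as too few were checked. The path runs through to the alcohol, and it is less sure that no ion pair, with the hydride alone moved, lies on the way behind a saddle point of its own.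

OrbMol v2 approximates ωB97M-V/def2-TZVPD; a small network taught at this level on similar steps corrected the electronic energies. Zero-point energy is not part of the electronic energies, while a hydrogen moves in this step. Gas-phase electronic energy is meant, measured from the starting form. The step demands a climb of 15.0 kcal/mol to the saddle point. Only one starting conformer and arrangement of the partners was followed. On the barrier the forecaster offered 8.0 kcal/mol, which is 7.0 kcal/mol too low. Counted from the start, the final form is 3.9 kcal/mol higher. That leaves an activation barrier of 11.1 kcal/mol for the way back. On the end minus the start the forecaster offered -2.0 kcal/mol, which is 5.9 kcal/mol too low.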